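In `CC(C)/[CH:1]=[S+:2]/[O-:5].CCC[C:7]#[C:9]C>>CCC[C:7]1=[C:9](C)[C@H:1](C(C)C)[S:2][O:5]1` the bonds to be made are C1-C9 and O5-C7, and no bond breaks outright. The step drawn here, read from left to right, is a 1,3-dipolar cycloaddition of a sulfine (a thiocarbonyl oxide) to an alkyne.

The sulfine is `CC(C)/[CH:1]=[S+:2]/[O-:5]`. Its carbon, C1, carries one hydrogen and an isopropyl group and is double-bonded to S2. S2 has a formal positive charge and holds O5, which has a formal negative charge. The alkyne is `CCC[C:7]#[C:9]C`, an open chain with both ends of the triple bond substituted: C7 carries a propyl group, C9 a methyl group, and neither bears a hydrogen. The drawing pairs the ends of the two molecules in one way: C1 goes to the methyl-bearing C9, and O5 goes to the propyl-bearing C7. Sulfur takes up no new bond to the alkyne. C1-S2 drops to a single bond, and C9-C7 drops to a double bond. At the saddle point, the reacting atoms C1, S2, O5, C7 and C9 form a ring of five atoms.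

The product, `CCC[C:7]1=[C:9](C)[C@H:1](C(C)C)[S:2][O:5]1`, is a neutral five-membered ring with sulfur and oxygen side by side and a carbon-carbon double bond in it. C1 is now a stereocentre, drawn with one configuration, bearing hydrogen, the isopropyl group, C9 and S2. C9 keeps its methyl group and C7 keeps its propyl group, on the two ends of the ring double bond, and C7 now bears O5. S2 bears C1 and O5 and carries no formal charge.

The geometries come from B3LYP-D3(BJ)/def2-SVP; the barriers, electronic energies in the gas phase, count from the complex of the two partners. Between M06-2X/def2-TZVP and ωB97M-V/def2-TZVP this step's barrier moves by -0.4 kcal/mol: from 27.6 kcal/mol to 27.2 kcal/mol. Over 40 steps of the class, computed alike, that change has a median of -0.5 kcal/mol; its middle eight tenths run from -0.9 kcal/mol to 0.0 kcal/mol: this step lies inside that span. The class's median move, -0.5 kcal/mol, is small: what counts on a next step of this class computed alike is the allowance: the barrier at M06-2X/def2-TZVP with the median added came within 0.5 kcal/mol of the barrier at ωB97M-V/def2-TZVP in eight of ten or more of these steps. This step's own sum, 27.1 kcal/mol, misses its barrier at ωB97M-V/def2-TZVP by 0.1 kcal/mol: within the allowance.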